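The step reads `[Au+:4]<-1(<-[C:7]2N(C)C(=C(N2C)C)C)<-[C:3](#[C:1]1C)c1cc(-c2ccncc2)cc(NC(=[O:5])c2cccnc2)c1[NH2:6]>>[Au:4]([C:3]1=[C:1]([NH2+:6]c2c1cc(-c1ccncc1)cc2NC(=[O:5])c1cnccc1)C)<-[C:7]1N(C)C(C)=C(N1C)C`. Begin at the far end of the drawing, with a pyridine ring that carries an amide. The carbonyl oxygen of that amide is O5, and its nitrogen sits on a benzene ring. The same benzene ring bears a further pyridine ring and, on the carbon next to the amide nitrogen, the amino nitrogen N6, which holds H6. The following ring carbon carries the alkyne C3-C1, and a methyl group sits on C1. Both alkyne carbons hold Au4 side-on, and the walk ends at the metal. At the start Au4 carries a tetramethyl imidazolylidene carbene. The neural network potential OrbMol v2 provided both geometries and energies. The whole is a cation with one charge, treated without a counterion. What happens here is the closure of a five-membered ring by a neighbouring heteroatom on a gold-bound alkyne. As the drawing has it, C1-N6 forms while Au4-C1 breaks. The end form is an indole frame: the new ring holds N6, C1, C3 and the benzene carbons between them, N6 is charged and still holds H6, and Au4 sits on C3 with its carbene.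

The drawing leaves several questions open. How far apart are N6 and C1 at the top, and how far has Au4 left C1 by then? Does the metal settle on C3 early or late? Does the contact between H6 and O5 survive the ring closure? What does the step cost in energy?

Start with the metal. Au4-C1 passes from 2.25 Å through 2.63 Å at the top to 3.05 Å. Au4-C3 is 2.28 Å at the outset, 2.09 Å at the top and 2.05 Å at the finish. The angle Au4-C3-C1 reads 101° at the top, against 73° at the outset and 127° at the finish. At the top the angle C7-Au4-C3 is 175°, at the finish 180°. Turn now to the forming ring. At the top C1-N6 is 2.37 Å, at the finish 1.50 Å. C3-C1 moves from 1.23 Å through 1.25 Å at the top to 1.34 Å. The amide supplies the last thread of the geometry. The contact H6···O5 goes from 2.0 Å through 1.9 Å at the top to 1.8 Å.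

The energies remain. OrbMol v2 aims to copy ωB97M-V/def2-TZVPD, and a small network taught at that level on like steps corrected the electronic energies. The electronic energies hold no zero-point energy. Barriers are counted from the starting minimum, as gas-phase electronic energy. The path crosses a saddle point 14.2 kcal/mol above the start. The path began from one initial conformer. Counted from the start, the final form is 12.4 kcal/mol lower. The indole form then faces an activation barrier of 26.6 kcal/mol for the way back.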